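A five-membered ring that must fall into two fragments: that is what the forecaster thought on seeing `O[c:9]1[n:4][n:3][o:6][n:7]1`. I start there too. The ring holds C9, N4, N3, O6 and N7, and C9 carries a hydroxy group outside the ring. The products are `[N:3]#[N:4]` and `O[C:9]#[N+:7][O-:6]`. I read off the drawing what has to happen. C9-N4 breaks. O6-N3 breaks. N3 and N4 leave as one fragment, and C9, N7 and O6 stay joined as the other. The reacting atoms make a ring of five at the saddle point. That much is bookkeeping.

Now the forecast. The forecaster reasoned that all ring bonds are short and partly double. It reasoned that both breaking bonds would therefore have to stretch a great deal before the fragments could build their multiple bonds. The forecaster expected this stretching to cost much energy, and it expected the reorganisation of two bonds at once to keep the barrier high. The forecaster thought the hydroxy group would feed lone-pair density into C9 and would ease the climb somewhat. It expected that this help would not change the character of the step.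

On the geometry, the forecaster held that the two bonds would not stretch equally. It judged the oxygen-nitrogen bond to be the weaker one by nature. It reasoned that the hydroxy group would support positive character at C9 and N7. From this the forecaster expected C9-N4 to be the more stretched of the two at the saddle point, and it expected O6-N3 to be the shorter one there.

On the position, the forecaster reasoned that the ring would need a substantial opening before the fragments gained anything. It also assumed that the step would release energy. Weighing the two, the forecaster expected a transition state in the middle of the path.

I move to the calculation, geometry to begin with. The ring starts with C9-N4 measuring 1.38 Å at the reactant end of the path and O6-N3 measuring 1.37 Å. At the saddle point the calculation gives 1.77 Å for C9-N4 and 2.18 Å for O6-N3 at the transition state. The stationary point has a single imaginary frequency of 407i cm-1. In that mode, C9-N4 makes up 84% of the stretching of the two breaking bonds in the imaginary mode. As for the form of the path, the path runs in one stage.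

How much bonding is left in the ring there? A convention is needed: the bond orders are of Wiberg's kind, in the IAO basis and the charges are IAO charges, at B3LYP-D3(BJ)/def2-SVP. With that settled, the bond order of C9-N4 at the transition state, 0.51, is larger than that of O6-N3, 0.30. The fragment that departs shows an N3-N4 bond order of 2.56 at the transition state. The fragment that stays shows a C9-N7 bond order of 1.83 and an N7-O6 bond order of 1.40. Counting the change, on average the two breaking bonds stand at 66% of their change in bond order. I check the charges on the oxygen as well. The calculation gives a charge of -0.06 e on O6 at the reactant end of the path and then a charge of -0.29 e on O6 at the transition state.

Now the energies. One convention again: what follows is electronic energy at ωB97M-V/def2-TZVP on geometries from B3LYP-D3(BJ)/def2-SVP in the gas phase wherever nothing else is named, with each barrier counted from the minimum at the reactant end of the path. The calculation gives a barrier of 25.5 kcal/mol in electronic energy above the minimum at the reactant end of the path at ωB97M-V/def2-TZVP//B3LYP-D3(BJ)/def2-SVP in the gas phase. Across the whole step it gives a reaction energy of 2.5 kcal/mol in electronic energy between the minima at the two ends of the path at ωB97M-V/def2-TZVP//B3LYP-D3(BJ)/def2-SVP in the gas phase. At this level and between these minima, the forecaster's assumption that the step would release energy does not hold.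

I go through the guesses one at a time. On the height of the climb, the blind forecast of 50.0 kcal/mol for the barrier in electronic energy above the minimum at the reactant end of the path at ωB97M-V/def2-TZVP//B3LYP-D3(BJ)/def2-SVP in the gas phase came out 24.5 kcal/mol too high. On the carbon-nitrogen distance, the blind forecast of 1.98 Å for C9-N4 at the transition state came out 0.21 Å too long. On the oxygen-nitrogen distance, the forecast of 1.85 Å for O6-N3 came out 0.33 Å too short. On where the saddle point lies, the blind forecast that the transition state would be central does not hold: this is a late transition state.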